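`CC(=O)[N-:7][N+:3](C)=[CH2:9].CO/[CH:2]=[CH:1]/C`

I start with the bonds. C9-C2 forms. N7-C1 forms. These are the two new bonds, and nothing is broken outright. C9-N3 drops to a single bond. C2-C1 drops to a single bond.

Now the partners. One is `CC(=O)[N-:7][N+:3](C)=[CH2:9]`. Its methylene end is C9, doubly bonded to N3, which carries the positive formal charge and a methyl group. N7 carries the negative formal charge and the acetyl group. The other is `CO/[CH:2]=[CH:1]/C`. C2 holds the methoxy group, C1 holds a methyl group. I join the ends: C9 goes to C2, N7 goes to C1. The product is `CO[C@@H:2]1[CH2:9][N:3](C)[N:7](C(C)=O)[C@H:1]1C`, a five-membered ring of C2, C9, N3, N7 and C1. The formal charges on N3 and N7 are gone in it. I commit to that as the step.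

The saddle point found for this step is the endo one. Its geometry, and those of the minima on both sides, were optimised at B3LYP-D3(BJ)/def2-SVP in the gas phase. Every other level is a single point on those geometries.

What is open? How high is the barrier at the geometry's own level? What does a change of level do to that number? How far apart do the levels put it?

I need a convention before any energy: barriers are counted from the separated molecules; unless something else is named they are given in electronic energy, in the gas phase, at B3LYP-D3(BJ)/def2-SVP.

Shifts come before barriers. I keep the name of the method and change the basis set: in electronic energy in the gas phase, the change from B3LYP-D3(BJ)/def2-SVP to B3LYP-D3(BJ)/def2-TZVP//B3LYP-D3(BJ)/def2-SVP raises the barrier, counted from the separated molecules, by 4.5 kcal/mol. Then I go to the other level with the same basis set name: in electronic energy in the gas phase, the change from B3LYP-D3(BJ)/def2-SVP to ωB97M-V/def2-TZVP//B3LYP-D3(BJ)/def2-SVP raises the barrier, counted from the separated molecules, by 6.2 kcal/mol.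

Now the barriers themselves, level by level: on the geometries optimised at B3LYP-D3(BJ)/def2-SVP, the saddle point's and those of the minima on both sides, the barrier in electronic energy above the separated molecules in the gas phase comes to 12.7 kcal/mol at B3LYP-D3(BJ)/def2-SVP, 17.3 kcal/mol at B3LYP-D3(BJ)/def2-TZVP, 11.7 kcal/mol at PBE0-D3(BJ)/def2-SVP and 18.9 kcal/mol at ωB97M-V/def2-TZVP.

The reaction energies get their own paragraph. At the geometry's own level the calculation gives a -43.8 kcal/mol reaction energy in electronic energy between the separate, relaxed molecules of the two sides at B3LYP-D3(BJ)/def2-SVP in the gas phase. Next in line stands a -35.6 kcal/mol reaction energy in electronic energy between the separate, relaxed molecules of the two sides at B3LYP-D3(BJ)/def2-TZVP//B3LYP-D3(BJ)/def2-SVP in the gas phase. The third level yields a -52.1 kcal/mol reaction energy in electronic energy between the separate, relaxed molecules of the two sides at PBE0-D3(BJ)/def2-SVP//B3LYP-D3(BJ)/def2-SVP in the gas phase. The fourth level leaves me with a -46.2 kcal/mol reaction energy in electronic energy between the separate, relaxed molecules of the two sides at ωB97M-V/def2-TZVP//B3LYP-D3(BJ)/def2-SVP in the gas phase. Endo and exo go by the alkene's methyl group here, and not by its ether group.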